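`c1coc([C:6]2=[CH:9][CH2:8][CH2:2]2)c1>>c1coc([C:6]([CH:9]=[CH2:8])=[CH2:2])c1`

`C1CC1[C:6]1=[CH:9][CH2:8][CH2:2]1>>C1CC1[C:6]([CH:9]=[CH2:8])=[CH2:2]`

The pair shown is made of two reactions of a single class: each time, from left to right as drawn, an electrocyclic ring opening of a cyclobutene.

The one change between the two drawings is the group on C6: the 2-furyl group in the 2-furyl member, the cyclopropyl group in the cyclopropyl member. On the left-hand side of each reaction I see a four-membered carbon ring with one double bond, and the group hangs on that ring. On the right-hand side I see an open chain with two double bonds in a row. Reading across, the same bonds change in both members. C2-C8 breaks, and the ring is open. C2-C6 rises to a double bond, C9-C8 rises to a double bond, and C6-C9 drops to a single bond. On each side the group sits directly on C6, an atom whose bonds change. That atom is bonded to C2, one end of the broken bond, and to C9.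

Structures are not part of the comparison: reactants and products are those of B3LYP-D3(BJ)/def2-SVP, and so are the harmonic frequencies; the reaction energies compared come from the single level B3LYP-D3(BJ)/def2-SVP, for the gas phase; lower means further towards the negative; at 1.0 kcal/mol or less apart, two reaction energies are too close to call; a reaction energy is, for both members, the difference between the reactant and the product, each at its lowest located minimum, left-hand side subtracted from right-hand side; each free energy is that of ideal gases at 1 atm and 298.15 K.

In electronic energy the reaction energy of the 2-furyl member is -6.2 kcal/mol and that of the cyclopropyl member -9.3 kcal/mol, so that the cyclopropyl member lies 3.1 kcal/mol lower.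

The reaction energies in free energy are -7.2 kcal/mol (the 2-furyl member) and -10.0 kcal/mol (the cyclopropyl member); the difference comes to 2.8 kcal/mol, and the lower value belongs to the cyclopropyl member.

Subtracting the 2-furyl member's reaction energy from the cyclopropyl member's gives the energy of a formal exchange: the cyclopropyl member's reaction forwards, the 2-furyl member's backwards.

As the kind of energy changes, the 2-furyl member's reaction energy shifts by -1.0 kcal/mol, the cyclopropyl member's by -0.7 kcal/mol: the difference goes from -3.1 kcal/mol to -2.8 kcal/mol, a change of 0.3 kcal/mol.

For this class the count runs over 177 pairs, which draw on 120 reactions: a reaction energy shifts by 1.2 kcal/mol in the median, a difference by 0.4 kcal/mol (sizes only); eight in ten differences change by 0.7 kcal/mol at most; ranking is possible in electronic energy for 114 pairs: in free energy the ranking comes out the same in 108, opposite in none, too close to call in 6; this pair is one of the pairs counted for the class.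

On a further pair from this class, estimate the difference in free energy by the one in electronic energy; eight times out of ten the two lie within 0.7 kcal/mol; the lower member stays the lower in 108 of 114 pairs that can be ranked; for a single reaction energy the median shift is 1.2 kcal/mol: at least twice a difference's 0.4 kcal/mol; agreement between the two settings is counted; the accuracy of the harmonic treatment is a separate matter.

Carried over unchanged, this pair's difference would be off by 0.3 kcal/mol, within the 0.7 kcal/mol allowed; the ranking is the same both times: the cyclopropyl member lies lower in electronic energy and in free energy.

How often such an estimate holds was counted on some computed cases of the class; for further cases it may hold less often.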